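Which bonds change, between which labelled atoms, in the step below, and how high is its barrier? In `CC[C:7]#[C:4][CH2:2][O:9][S:1]CC>>CC[C:7](=[C:4]=[CH2:2])[S@@:1](CC)=[O:9]`, an ethyl group sits on C7 of the alkyne and a second ethyl group sits on S1, and these two atoms are the ends of the reacting chain. The step drawn here, read from left to right, is a [2,3]-sigmatropic rearrangement of a propargylic sulfenate to an allenyl sulfoxide.

In the reactant, C7 and C4 are the two carbons of the alkyne. C4 carries C2, a methylene group and the one saturated carbon among the reacting atoms. C2 carries O9, and O9 is bonded to S1, whose only other substituent is its ethyl group. C7 and S1 are not bonded to each other in the reactant: C4, C2 and O9 stand between them. Neither ethyl group takes part in a bond change, and each stays on its atom from the left side to the right. No hydrogen moves and no atom is lost, and reactant and product are isomers.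

C7-S1 forms, and this new bond joins the two ends of the chain. C2-O9 breaks. C4-C2 rises to a double bond, and O9-S1 rises to a double bond. C7-C4, a triple bond on the left, is a double bond on the right. At the saddle point the reacting atoms form a ring of five atoms: S1, O9, C2, C4 and C7.

The product `[CH2:2]=[C:4]=[C:7](CC)[S@:1](=[O:9])CC` is new in two places. An allene runs over C7, C4 and C2, with C2 as its terminal methylene, and C7 now bears S1 and the ethyl group. S1 now bears O9, C7 and its ethyl group, and it is drawn with a defined configuration.

Gas phase, electronic energies, barriers from the reactant at its lowest located minimum; the geometries come from B3LYP-D3(BJ)/def2-SVP. This step's barrier is 22.8 kcal/mol at B3LYP-D3(BJ)/def2-SVP and 23.9 kcal/mol at ωB97M-V/def2-TZVP: it moves by +1.1 kcal/mol. Among the 65 steps of its class computed alike the median move is +1.4 kcal/mol; between 0.0 kcal/mol and +2.8 kcal/mol lie eight of ten: this step lies inside that span. A next step of this class computed alike: its barrier at B3LYP-D3(BJ)/def2-SVP plus the class's median, give or take 1.4 kcal/mol, is what to expect at ωB97M-V/def2-TZVP: it held in eight of ten or more of these steps. On this step itself 22.8 kcal/mol with the median added gives 24.2 kcal/mol, 0.3 kcal/mol from the 23.9 kcal/mol at ωB97M-V/def2-TZVP: within that allowance; taken as it is, the barrier at B3LYP-D3(BJ)/def2-SVP misses that at ωB97M-V/def2-TZVP by 1.1 kcal/mol; this step is itself among the 65 steps counted.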